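On seeing `C(c1oc(cc1)CN1CCCCC1)[N:6](CC/N=c1/c(c(O)c1O)=N/C)CCC[CH2:1][Br:3]>>C([N+:6]1(Cc2ccc(o2)CN2CCCCC2)CCC[CH2:1]1)C/N=c1\c(c(\c1=N/C)O)O.[Br-:3]`, the forecaster thought that charge would separate as a neutral molecule gave an ion pair. As drawn, the step is a cyclisation in which an amine expels bromide from its own chain. In the drawing, four carbons lie between N6 and Br3; N6-C1 forms and C1-Br3 breaks. Two things have to be known before anything can be said of this step: how high the barrier stands and how long those two bonds are at the saddle point.

What would such a step cost? The forecaster reasoned that nothing would shelter the developing charges, which should make the step hard. It reasoned that the tether would hold the nucleophile near C1 and ease the closure. The forecaster judged that a primary carbon would add only a small penalty at C1. Might the rest of the molecule help? The forecaster thought that the hydroxyl groups or the second amine might ease the departing bromide, but it assumed that they would ease the reactant equally. The forecaster concluded that the tethered case should sit at the low end of what simple reactions of amines with alkyl bromides require.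

And the geometry? The forecaster pictured a late transition state because the bromide would have to leave with strong ionic character. It expected C1-Br3 to be stretched strongly and N6-C1 to be fairly short.

Each of these items can now be tested. The neural network potential OrbMol v2 produced the geometries and energies. For what follows, the scale is gas-phase free energy (low modes treated after Grimme, at 298 K and 1 atm), from the minimum at the start of the path, except where stated.

How high, then, is the barrier? The calculation finds a 17.1 kcal/mol barrier. The blind forecast of 22.0 kcal/mol for the barrier lies 4.9 kcal/mol over the calculated value. The path began from one initial conformer.

Does the product lie below the reactant at all? The step comes out with a -5.8 kcal/mol reaction energy, from start to end of the path, with the products together as an ion pair.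

The bonds come next. Wiberg bond orders are those of GFN2-xTB. What anchors the lengths on either side? The computed structures supply C1-Br3 at 1.98 Å in the path's first minimum and N6-C1 at 1.55 Å at the path's product end. How much bonding does the saddle point carry? Its structure has an N6-C1 bond order of 0.25 in the transition state and a C1-Br3 bond order of 0.58. These bond orders put the transition state earlier than the forecaster pictured.

That leaves the lengths themselves. Take the breaking bond: the optimised structure has C1-Br3 of length 2.50 Å at the transition state, and the forecast of 2.55 Å for C1-Br3 is 0.05 Å longer than the calculated value.

What of the forming bond? The same saddle point shows an N6-C1 distance of 2.26 Å at the transition state. The forecast of 2.08 Å for N6-C1 is 0.18 Å shorter than the calculated value. The potential mimics ωB97M-V/def2-TZVPD.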